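Two bonds are at stake in `Fc1ccc(/[CH:4]=[CH:9]/[CH2:3][N:7]=[N+:8]=[N-:5])cc1>>Fc1ccc([C@H:4]([N:5]=[N+:8]=[N-:7])[CH:9]=[CH2:3])cc1`: N5-C4 has to be made and N7-C3 has to be broken.

As drawn, from left to right, this step is a [3,3]-sigmatropic shift of an allylic azide (Winstein rearrangement).

The reactant is an azide on a three-carbon chain. C3 is a methylene carbon that carries N7, the nitrogen of the azide group bonded to carbon. C9 and C4 are the two carbons of the double bond, each with one hydrogen, and that double bond is drawn trans. C4 bears a para-fluorophenyl group, with the fluorine on the benzene ring opposite the point of attachment. The azide group is a chain of three nitrogens, N7, N8 and N5, with N8 in the middle. As drawn in the reactant, N8 has a formal positive charge and the terminal N5 a formal negative charge, and N5 has no other substituent.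

Between the two drawings the azide group moves from one end of the three-carbon chain to the other. N5, the terminal nitrogen of the reactant, forms a new bond to C4, and through this bond the azide group is attached to carbon in the product. N7-C3 breaks, and N7 becomes the terminal nitrogen, now with the formal negative charge, while N8 stays in the middle with its formal positive charge. C3-C9 rises to a double bond and C9-C4 drops to a single bond, so the double bond has moved one position along the chain.

In the product C3 is a terminal methylene carbon, and with C9 and its one hydrogen it makes up a vinyl group on C4. C4 now carries four different groups: hydrogen, the azide group through N5, the vinyl group through C9 and the para-fluorophenyl group. The product is drawn as a single configuration at that carbon. The para-fluorophenyl group stays on C4 from one side of the reaction to the other, and C3 and C9 carry hydrogens as their only substituents. The three nitrogens and the three chain carbons are the atoms at which bonds change.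

Counted from the minimum at the reactant end of the path, the energies are electronic, at B3LYP-D3(BJ)/def2-SVP in the gas phase; how far a bond has come is measured by the share made of its change in Wiberg bond order from end to end of the path. 25.1 kcal/mol up to the saddle point, +4.5 kcal/mol from end to end of the path. The saddle point has N5-C4 at 2.14 Å (bond order 0.33) and N7-C3 at 2.26 Å (bond order 0.27). On the mean the two forming and breaking bonds have come 54% of their way at the saddle point; the 47 steps of its class computed alike show a median of 53%, eight of ten between 50% and 54%: this step lies at the upper edge of that span, within a point of its end. Cut in two at their median reaction energy, +3.7 kcal/mol, these steps part so: the less uphill half has its saddle points at a median of 50%, the other half at 54%: in this class the bonds have come less far at the saddle points of the less uphill steps; this step is of the more uphill half. Over 154 classes computed alike the classes' saddle points lie at a median of 26% in the most downhill third of the classes, by their median reaction energies (-108.0 kcal/mol to -35.0 kcal/mol), of 39% in the middle third and of 51% in the third at the uphill end (-10.0 kcal/mol to +38.3 kcal/mol); this step's class, at +3.7 kcal/mol, stands in the last third; for related steps textbooks know this direction, the more downhill the earlier the saddle point, as the Hammond postulate. In 0 of every 100 steps of this step's class the bond that stands in N5-C4's place is further along at the saddle point than the one in N7-C3's, in 94 the other way round; in 6 the two are level or no call can be made; in this step N7-C3 is the further along. On a next step of this step's class allow for 3 points to either side of the class's median: eight of ten or more of its steps lie within that; less far the less uphill that next step is.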